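`C[C:3](C)=[O+:4][O-:6].CCOC(=O)C1([SH:2])CC1`

Which bonds have to be made and which broken at C3, S2, O6 and H2 in `C[C:3](C)=[O+:4][O-:6].CCOC(=O)C1([SH:2])CC1>>CCOC(=O)C1([S:2][C:3](C)(C)[O:4][OH:6])CC1`?

The step drawn here, read from left to right, is an addition of the S-H bond of a single thiol molecule across a carbonyl oxide, computed in the gas phase.

C3-S2 and O6-H2 are the new bonds on the product side, and S2-H2 is gone: H2 passes from S2 to O6. C3-O4, drawn double on the left, drops to a single bond on the right.

What is each molecule on the left? The carbonyl oxide `C[C:3](C)=[O+:4][O-:6]` has two methyl groups on C3, which is doubly bonded to O4. O4 carries the positive formal charge and is joined to O6, which carries the negative one. The thiol `CCOC(=O)C1([SH:2])CC1` has two partners on S2: H2 and a carbon of a three-membered ring. That ring carbon also bears an ethyl ester group and holds no hydrogen.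

What stands on the right? The one product, `CCOC(=O)C1([S:2][C:3](C)(C)[O:4][OH:6])CC1`, has no formal charges. Its C3 has four singly bonded partners: the two methyl groups, S2 and O4. O4 links C3 to O6, and O6 ends the chain with the former H2, a hydroperoxy group. S2 links C3 to the ring carbon that bears the ester group.

Reaction energies are differences between the separate, relaxed molecules of the two sides; both levels are run on one set of geometries, from B3LYP-D3(BJ)/def2-SVP; electronic energies in the gas phase are used throughout.

At B3LYP/def2-SVP this step's reaction energy is -35.1 kcal/mol; at B3LYP-D3(BJ)/def2-SVP it is -43.6 kcal/mol: the reaction energy shifts by -8.5 kcal/mol.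

For this class (92 counted steps), the median shift is -8.5 kcal/mol and eight of ten fall between -9.9 kcal/mol and -7.4 kcal/mol; this step, one of those counted, lies inside that span.

With a further step of this class in hand, take 8.5 kcal/mol off its reaction energy at B3LYP/def2-SVP to estimate the one at B3LYP-D3(BJ)/def2-SVP, usually to within 1.4 kcal/mol (how far that span reaches from its median); what the margin covers is the shift's spread among the counted steps, not the error of either level.

On this step -35.1 kcal/mol less 8.5 kcal/mol gives -43.6 kcal/mol, which is the value computed at B3LYP-D3(BJ)/def2-SVP to the tenth; taken over unchanged, the value at B3LYP/def2-SVP would lie 8.5 kcal/mol from the one at B3LYP-D3(BJ)/def2-SVP.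

How often such an estimate holds was counted on some computed cases of the class; for further cases it may hold less often.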